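`CO[C@@H:8]1[CH:1]=[CH:9][S:2]1>>CO/[CH:8]=[CH:1]/[CH:9]=[S:2]`

`Fc1ccc([C@H:8]2[CH:1]=[CH:9][S:2]2)cc1>>Fc1ccc(/[CH:8]=[CH:1]/[CH:9]=[S:2])cc1`

Taken from left to right as drawn, the one reaction is a four-electron ring opening of a 2H-thiete and so is the other.

One group is exchanged between the two structures: the methoxy member bears a methoxy group on C8, and the 4-fluorophenyl member bears a 4-fluorophenyl group on that atom. On the left-hand side of each reaction stands a four-membered ring that holds one sulfur atom and one carbon-carbon double bond. In the methoxy member and the 4-fluorophenyl member alike, the ring atoms are C8, C1, C9 and S2, in that order, and the double bond lies between C1 and C9. On the right-hand side of each reaction stands an open chain, with S2 at one end and C8 at the other. The bond changes are the same for both members. S2-C8 breaks, and the ring is gone. C9-C1 drops to a single bond. C1-C8 rises to a double bond, and S2-C9 rises to a double bond. The exchanged group stands directly on C8 on both sides, on an atom whose bonds change. On the left-hand side, C8 is a ring carbon bonded to S2 and C1; on the right-hand side, it is the chain end, doubly bonded to C1. The methoxy group is joined to C8 through its oxygen, the 4-fluorophenyl group through a ring carbon.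

Reactants and products keep the structures optimised at B3LYP-D3(BJ)/def2-SVP, where their harmonic frequencies are computed as well; the reaction energies compared come from the single level B3LYP-D3(BJ)/def2-SVP, for the gas phase; reaction energies are ranked with their signs, the more negative being the lower, and not ranked at 1.0 kcal/mol or less apart; for both members the reaction energy is taken between the reactant and the product, each at its lowest located minimum, right-hand side less left-hand side; a molecule's zero-point-corrected energy takes in, beside the electronic energy, the energy that its harmonic vibrations keep at absolute zero.

In electronic energy the reaction energy of the methoxy member is -16.3 kcal/mol and that of the 4-fluorophenyl member -14.7 kcal/mol: a difference of 1.6 kcal/mol, and the methoxy member lies lower.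

The methoxy member has a reaction energy of -16.0 kcal/mol in the zero-point-corrected energy, the 4-fluorophenyl member one of -14.6 kcal/mol; the two differ by 1.4 kcal/mol, with the methoxy member the lower.

The difference, the 4-fluorophenyl member's reaction energy less the methoxy member's, is what a formal exchange would cost or give: the 4-fluorophenyl member's reaction forwards together with the methoxy member's backwards.

The step from electronic energy to the zero-point-corrected energy changes the reaction energy of the methoxy member by +0.3 kcal/mol and that of the 4-fluorophenyl member by +0.1 kcal/mol; with its sign, the difference is +1.6 kcal/mol before and +1.4 kcal/mol after the change, 0.2 kcal/mol apart.

In this class, where 35 pairs of 31 reactions are counted, the median shift of a reaction energy is 0.1 kcal/mol in size, the median change of a difference 0.2 kcal/mol; eight in ten differences change by 0.3 kcal/mol or less; ranking is possible in electronic energy for 26 pairs: in the zero-point-corrected energy the ranking comes out the same in 26, opposite in none, too close to call in none; this pair is part of that count.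

On a further pair from this class, take the difference as it stands in electronic energy and use that value in the zero-point-corrected energy: eight pairs out of ten stay within 0.3 kcal/mol; in 26 of the 26 ranked pairs the lower member stays the same; single reaction energies are shifted no more than differences in this class: 0.1 kcal/mol against 0.2 kcal/mol in the median; whether the harmonic treatment is right in itself, these counts do not say.

The rule, applied to this pair, misses by 0.2 kcal/mol, within the 0.3 kcal/mol allowed; and the methoxy member keeps the lower reaction energy from electronic energy to the zero-point-corrected energy.

How often such an estimate holds was counted on some computed cases of the class; for further cases it may hold less often.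

The electronic reaction energies are better taken from ωB97M-V/def2-TZVP, which on the same geometries gives -10.6 kcal/mol for the methoxy member and -7.1 kcal/mol for the 4-fluorophenyl member.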